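How high is the barrier of the step `COc1cc2c(cc1NC(=O)c1ccc(C(C)(C)[OH:9])cc1)CCCCC2.CN(C)c1cc[n+:3]([C:5](C)=O)cc1.CC(C)[C:4](=O)[O-:8]>>COc1cc2c(cc1NC(=O)c1ccc(C(C)(C)[O:9][C:5](C)=O)cc1)CCCCC2.CC(C)[C:4](=O)[OH:8].CN(C)c1cc[n:3]cc1`, and how long are H9-O8 and O9-H9 at its transition state?

The forecaster pictured O9 attacking C5 of the activated cation, with O8 of the isobutyrate acting as a base on H9. It reasoned that N3 would leave in the same step as the neutral aminopyridine. In the gas phase the reactants should lie as a tight contact ion pair, with the hydroxyl group held strongly against O8. The forecaster expected the reaction to neutralise the charges, and it reasoned that the step should be clearly exothermic with a moderate barrier. The forecaster argued that the prepared position of H9 and the very good electrophile would both keep the barrier low. Against this, the two methyl groups and the aryl ring on the carbinol carbon should hinder the approach to C5. The dimethylamino group should donate into the ring and strengthen the C5-N3 bond, which would temper the electrophilicity. Some of the ion-pair attraction would also have to be given up for O9 to face C5. The forecaster inferred a figure for the barrier from these opposing factors.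

For the transition state, the forecaster reasoned that alkoxide character on O9 would be tolerable only if the proton had largely moved to the carboxylate. It reasoned that O9 would gain nucleophilicity as it lost the proton. The forecaster expected H9 to sit past the midpoint and closer to O8, with O9-H9 stretched. The forecaster was given the drawings, the changing bonds, the method and what was asked, and no number.

What happens here is an acyl transfer from an acyl pyridinium ion to an alcohol, with a carboxylate taking the proton. In the substrate, O9 is a tertiary alcohol oxygen on a carbon that bears two methyl groups and an aryl ring. In the acetyl dimethylaminopyridinium, the positively charged ring nitrogen N3 is bonded to the acetyl carbon C5. In the isobutyrate, the negative charge is drawn on O8, which is bonded to C4. Between reactants and products, O9-C5 and H9-O8 form, while C5-N3 and O9-H9 break.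

The source of both geometries and energies is OrbMol v2 (a neural network potential). The potential imitates ωB97M-V with def2-TZVPD. A small network taught on like steps at the potential's target DFT level adjusted the electronic energies and left the geometries unchanged. As for the energies, the zero is the starting minimum, in gas-phase electronic energy; in that minimum the molecules lie together as one complex. This step carries a -15.0 kcal/mol reaction energy, between the minima at either end, where the products lie together as one complex. The calculation shows an 11.4 kcal/mol barrier; the blind guess of 11.0 kcal/mol for the barrier ended up 0.4 kcal/mol too low. The barrier starts from a single conformer and arrangement of the partners, and a lower one is not ruled out.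

Now the geometry and the bonding. Here, GFN2-xTB supplied the bond orders, of Wiberg's kind. Around the acetyl carbon the optimised structure shows an O9-C5 distance of 1.91 Å at the saddle point and C5-N3 measuring 1.54 Å in the transition state. Beside these stand O9-C5 measuring 1.36 Å at the end of the path and C5-N3 measuring 1.47 Å at the path's reactant end. The same two bonds carry an O9-C5 bond order of 0.37 in the transition structure and a C5-N3 bond order of 0.80. On the carboxylate, the calculation assigns a C4-O8 bond order of 1.28. The two bonds of the moving proton carry an H9-O8 bond order of 0.48 and an O9-H9 bond order of 0.35.

The acid formed from the isobutyrate shows H9-O8 of length 0.98 Å at the end of the path. Next to that stands H9-O8 measuring 1.16 Å at the saddle point, and the guess of 1.10 Å for H9-O8 proved 0.06 Å too short. The hydroxyl group shows O9-H9 at 1.00 Å at the reactant end. The computed geometry then gives O9-H9 measuring 1.26 Å at the saddle, and the guess of 1.35 Å for O9-H9 ended up 0.09 Å too long. Electronic energies hold no zero-point energy, while a hydrogen moves in this step. The path ends with the pyridine off the carbon, and a shallow adduct in between cannot be ruled out at the reference level.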